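`CC(C)(C)[C@@H:4]1[CH2:7][C:8](C(F)(F)F)=[N:6]1`

Tert-butyl group on C4, trifluoromethyl group on C8: those are the two substituents, and both sit on reacting atoms of the four-membered ring in `CC(C)(C)[C@@H:4]1[CH2:7][C:8](C(F)(F)F)=[N:6]1>>CC(C)(C)/[CH:4]=[N:6]\[C:8](C(F)(F)F)=[CH2:7]`. Going round the left side once: C4 carries the tert-butyl group and one hydrogen and is a stereocentre, C7 is a bare methylene between C4 and C8, C8 carries the trifluoromethyl group and a double bond to N6, and N6 has no substituent and closes the ring through its single bond to C4. One bond goes: C7-C4 breaks, and the ring opens at the bond joining the methylene to the carbon with the tert-butyl group. The ring's other bonds change order around that break: N6-C4 rises to a double bond, C8-N6 drops to a single bond, and C7-C8 rises to a double bond. What is new in the open chain is the nitrogen between two double bonds, with C4 now a doubly bonded carbon holding one hydrogen, C7 a terminal methylene, and N6-C4 drawn in the (Z) form.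

For this reaction's class there is a card (a summary in numbers, counted over reactions of one class), made from 40 reactions that we computed ourselves; as drawn, each is a four-electron ring opening of a 1-azetine; all of them start from a 1-azetine with a trifluoromethyl group at position 2 and a group at position 4; for each the path counted is the one that forms the new carbon-nitrogen double bond in the (Z) form. All energies here are electronic, at ωB97M-V/def2-TZVP//B3LYP-D3(BJ)/def2-SVP in the gas phase, and a barrier is measured from the minimum at the reactant end of the path. On the card the middle eight tenths of the barriers run from 36.0 kcal/mol to 41.2 kcal/mol, around a median of 39.2 kcal/mol. For a member left out, the estimate by the others' median lies 1.6 kcal/mol from its calculated barrier on the mean; it comes within two kcal/mol for 72% of the members. The estimate for this reaction is 39.2 kcal/mol: the median of the members beside it. Calculated, this reaction's barrier is 40.3 kcal/mol. This barrier lies inside the span in which eight of ten of the card's barriers lie. The estimate came out 1.1 kcal/mol too low, a miss smaller than the card's mean error of 1.6 kcal/mol. At the saddle point, eight of ten of the card's reactions show C7-C4 at 2.13 Å to 2.16 Å; estimate 2.15 Å, calculation 2.17 Å.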